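Notes to self on this cycloaddition, structures before anything else. The three-atom partner is `C[N-:4][N+:5]#[C:7]C(F)(F)F`. N4 carries a methyl group and the formal negative charge, N5 in the middle carries the formal positive charge, and C7 at the other end bears the trifluoromethyl group. The two-atom partner is `O=C[CH:8]=[CH2:6]`. C8 is the alkene carbon that bears the aldehyde group, and C6 is the unsubstituted methylene end. The product is `C[N:4]1[N:5]=[C:7](C(F)(F)F)[CH2:6][C@@H:8]1C=O`, a ring of five atoms with a stereocentre at C8.

Reading the drawings against each other gives the bookkeeping. C7-C6 forms, which joins the carbon with the trifluoromethyl group to the methylene end. N4-C8 forms, which joins the methylated nitrogen to the carbon with the aldehyde group. C7-N5 is drawn triple in the reactant and double in the product. C6-C8 drops to a single bond. At the transition state the reacting atoms form a ring of five, and the calculation has the aldehyde carbonyl group s-trans to the reacting C6-C8 double bond.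

Open questions for the walk along the path. Where in the stretch of bond changes does the transition state lie? How high is it? Do the bond changes come in one stage or in several? How long are the two new bonds at the top, and how long are they further down on the product side?

Two conventions, stated once. On the bond orders: the bond orders are of Wiberg's kind, in the IAO basis. On the energies: what follows is electronic energy at B3LYP-D3(BJ)/def2-SVP in the gas phase wherever nothing else is named, with each barrier counted from the complex of the two partners.

Start with the shape of the whole path, where along the path the bonds change in one stage. For the position of the top, judged by how far the bond changes have come, the transition state is early.

Now the saddle point itself. The things to look at there are the two gaps between the partners, C7 to C6 and N4 to C8, each with its bond order. In the optimised path, at 28% of the stretch of the path in which the bonds change the electronic energy at B3LYP-D3(BJ)/def2-SVP in the gas phase is 4.3 kcal/mol above the complex of the two partners, with C7-C6 at 2.31 Å (bond order 0.25), N4-C8 at 2.56 Å (0.13).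

How high is the climb, then? The computed result is a barrier of 4.3 kcal/mol in electronic energy above the complex of the two partners at B3LYP-D3(BJ)/def2-SVP in the gas phase. A single-point energy on the same geometries gives a barrier of 7.5 kcal/mol in electronic energy above the complex of the two partners at ωB97M-V/def2-TZVP//B3LYP-D3(BJ)/def2-SVP in the gas phase.

For locating each new bond along the stretch there are two markers. On the carbon side, C7-C6 is half changed at 45% of the stretch of the path in which the bonds change. On the nitrogen side, N4-C8 is half changed at 62% of that stretch.

Next stop is a point toward the product end of the path. Same things to check as at the top: the two distances, their bond orders, and where the energy stands against the complex. The calculation finds that at 76% of the stretch of the path in which the bonds change the electronic energy at B3LYP-D3(BJ)/def2-SVP in the gas phase is 24.6 kcal/mol below the complex of the two partners, with C7-C6 at 1.66 Å (bond order 0.90), N4-C8 at 2.02 Å (0.63).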